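On first seeing the structures, the forecaster pictured a double hydrogen transfer running around a ring of six atoms. The drawn reaction is `N[C:1](N)=[NH:7].C[CH2:5][OH:9]>>C[CH:5]=[O:9].N[CH:1](N)[NH2:7]`. In it an alcohol gives away two hydrogens and an imine-type carbon-nitrogen unit takes them up. To fix the names, partner A is `C[CH2:5][OH:9]`, which bears C5, H9, H5 and O9, and partner B is `[NH:7]=[C:1](N)N`, which bears C1 and N7. Four bonds to hydrogen are involved. H9-O9 breaks and N7-H9 forms, which carries the hydroxyl hydrogen across to nitrogen. H5-C5 breaks and C1-H5 forms, which carries the carbinol hydrogen from one carbon to the other. As drawn, C5-O9 rises to a double bond and C1-N7 drops to a single bond.

The forecaster reasoned that C1, with three nitrogen atoms attached, would be a poor place to receive a hydride-like hydrogen. It reasoned further that saturating C1 would cost the delocalization spread over the three nitrogens, and that the product would keep none of it. The single methyl group on C5 was thought to give only limited help to the carbonyl group as it develops. The forecaster concluded that the step should cost energy overall, and that the transition state should therefore lie late. The transfer from oxygen to nitrogen was expected to be the easy part and to run ahead of the transfer between the carbons. The forecaster expected N7-H9 to be only slightly stretched from a normal bond at the saddle point. It expected H5-C5 to be clearly elongated there. The forecaster argued that the cost of reorganizing partner B and the energy cost of the step should both add to the barrier.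

Now to what the calculation gives, geometry before energy. The saddle point shows 1.50 Å for C1-H5 and 1.07 Å for N7-H9 and 1.29 Å for H5-C5 and 1.61 Å for H9-O9 at the transition state. For reference, the calculation gives H5-C5 measuring 1.11 Å at the reactant end of the path and H9-O9 measuring 0.99 Å. On the other side it gives C1-H5 measuring 1.12 Å at the product end of the path and N7-H9 measuring 1.02 Å.

How far each bond has gone is a question of bond orders, and here by bond order is meant the Wiberg bond order in the IAO basis, by charge the IAO charge, at B3LYP-D3(BJ)/def2-SVP. For the hydrogen that travels between oxygen and nitrogen, H9-O9 stands at 81% of its change in bond order at the transition state, and N7-H9 stands at 78% of its change in bond order. For the hydrogen that travels between the two carbons, H5-C5 stands at 41% of its change in bond order, and C1-H5 stands at 37% of its change in bond order. Over the whole set, the four forming and breaking bonds have made 59% of their change in bond order on average. The calculation also assigns a synchronicity of 0.77 at the transition state. As for the sequence, along the path H9-O9 and N7-H9 change together, and along the path H9-O9 changes before H5-C5. In spite of this spread, along the path the bonds change in one stage. The two heavy-atom bonds of the ring show a C5-O9 bond order of 1.35 at the transition state and a C1-N7 bond order of 1.23. On the flow of charge between the molecules, partner B has given up 0.12 e of charge at the transition state.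

The energies need a convention: barriers are counted from the complex of the two partners; unless something else is named they are given in electronic energy, in the gas phase, at ωB97M-V/def2-TZVP//B3LYP-D3(BJ)/def2-SVP. Across the three methods applied, the same saddle point gives a barrier in electronic energy above the complex of the two partners in the gas phase of 47.1 kcal/mol at B3LYP-D3(BJ)/def2-SVP, 52.0 kcal/mol at M06-2X/def2-TZVP and 51.4 kcal/mol at ωB97M-V/def2-TZVP. For the step as a whole the calculation gives a reaction energy of 19.8 kcal/mol in electronic energy between the minima at the two ends of the path at ωB97M-V/def2-TZVP//B3LYP-D3(BJ)/def2-SVP in the gas phase.

What remains is to set each guess beside its computed counterpart. On the length of the new bond to nitrogen: the blind forecast of 1.15 Å for N7-H9 at the transition state came out 0.08 Å too long, which counts as a hit. On the length of the breaking bond at the carbinol carbon: the forecast of 1.40 Å for H5-C5 came out 0.11 Å too long, which counts as a hit. On the place of the saddle point along the path: the blind forecast that the transition state would be late does not hold: this is a central transition state. On the height of the barrier: the blind forecast of 47.0 kcal/mol for the barrier in electronic energy above the complex of the two partners at ωB97M-V/def2-TZVP//B3LYP-D3(BJ)/def2-SVP in the gas phase came out 4.4 kcal/mol too low.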